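Which bonds have to be made and broken in `C[Si:6](C)(C)[C:7](c1ccc(C#N)cc1)=[O:3]>>C[Si:6](C)(C)[O:3][C:7]c1ccc(C#N)cc1`, and what stands on each side of the arrow?

As drawn, from left to right, this step is a 1,2-shift of silicon from carbon to oxygen in an acylsilane.

Start with the bonds named by their atoms: Si6-O3 forms, and it is new on the product side, while Si6-C7 breaks and is gone there. C7-O3, drawn double on the left, drops to a single bond on the right.

Now take the left side, the acylsilane. C7 is a carbonyl carbon with three partners: O3 through the double bond, Si6, and one carbon of a benzene ring. That ring carries a cyano group para to C7. O3 is a terminal atom, bonded to C7 alone. Si6 is bonded to four carbons, the three of its methyl groups and C7.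

On the right stands a siloxycarbene. O3 is the bridge between Si6 and C7, and the partners of Si6 are the three methyl carbons and O3. C7 is drawn with two bonds, one to O3 and one to the ring, and it bears no hydrogen and no formal charge.

One set of geometries, optimised at B3LYP-D3(BJ)/def2-SVP, serves both levels; a reaction energy is the difference between the reactant and the product, each at its lowest located minimum; the energies are electronic, in the gas phase.

This step's reaction energy is 28.1 kcal/mol at B3LYP-D3(BJ)/def2-SVP and 21.7 kcal/mol at ωB97M-V/def2-TZVP, a shift of -6.4 kcal/mol.

For this class (105 counted steps), the same change of level shifts the reaction energy by -6.6 kcal/mol in the median, by -6.9 kcal/mol to -6.3 kcal/mol in eight of ten; this step, one of those counted, lies inside that span.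

With a further step of this class in hand, its reaction energy at B3LYP-D3(BJ)/def2-SVP less 6.6 kcal/mol stands for the one at ωB97M-V/def2-TZVP, usually to within 0.3 kcal/mol, as far as that span reaches from the median; such a margin covers the move from one level to the other and says nothing of the error left at the second.

Applied to this step, the rule turns 28.1 kcal/mol into 21.5 kcal/mol (less 6.6 kcal/mol); the calculation at ωB97M-V/def2-TZVP has 21.7 kcal/mol; the difference, 0.2 kcal/mol, is inside the margin.

How often such an estimate holds was counted on some computed cases of the class; for further cases it may hold less often.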